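Reading `CC[CH:3]=[N+:8]=[N-:4].C/[CH:5]=[CH:6]\C=O>>CC[C@H:3]1[N:8]=[N:4][C@@H:5](C)[C@H:6]1C=O` group by group, for later me. C3 carries an ethyl group and one hydrogen, and a double bond joins it to N8, the central nitrogen with the formal plus charge; the end nitrogen N4 has the formal minus charge. That molecule is diazopropane. On the other partner, C5 carries a methyl group and C6 carries an aldehyde group, each with one hydrogen, and these two groups stand cis across the C6-C5 double bond. That molecule is the cis form of crotonaldehyde, with its carbon-carbon double bond right next to the carbonyl group. The two molecules join end to end: C3-C6 forms and N4-C5 forms, while C3-N8 drops to a single bond and C6-C5 drops to a single bond. What is new in the product is a five-membered ring of C3, N8, N4, C5 and C6, with a double bond between the two nitrogens, and C3, C5 and C6 each now a saturated ring carbon bearing its own group and one hydrogen.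

A card (the numbers of one class's reactions, counted together) of this reaction's class rests on 39 reactions that we have computed ourselves; each is, as drawn, a 1,3-dipolar cycloaddition of a diazo compound to an alkene; these reactions all pair a diazo compound with an (E)-1,2-disubstituted alkene, a (Z)-1,2-disubstituted or trisubstituted alkene, a cyclopropene, or a doubly activated cyclic alkene; each holds 9 to 12 non-hydrogen atoms in all. The level is ωB97M-V/def2-TZVP//B3LYP-D3(BJ)/def2-SVP in the gas phase, the energies are electronic, and a barrier counts from the separated molecules. Half of the card's barriers lie under 10.6 kcal/mol, half over it; the middle eight tenths reach from 6.7 kcal/mol to 15.2 kcal/mol. Estimating each member by the median of all the others gives a mean absolute error of 2.9 kcal/mol, and 38% of the members come out within two kcal/mol. For this reaction, left out of the count, the card says 10.9 kcal/mol. Computed for this reaction itself, the barrier is 10.2 kcal/mol. This reaction's barrier falls inside the span of eight of ten of the card's barriers. By 0.7 kcal/mol the estimate is too high: a miss smaller than the card's mean error, 2.9 kcal/mol. At the saddle point, eight of ten of the card's reactions show C3-C6 at 2.13 Å to 2.32 Å; estimate 2.21 Å, calculation 2.31 Å; eight of ten of the card's reactions show N4-C5 at 2.16 Å to 2.43 Å; estimate 2.30 Å, calculation 2.12 Å.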